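The bonds to make and break can all be read from the labels of this reaction: `[O:6]=[CH2:2].C[C:9]1([NH2:3])CC[CH2:8]1>>[H]/[N:3]=[C:9](/C)CC[CH2:8][CH2:2][OH:6]`. Sorted by what happens to the bonds, this step stands with steps that start from two molecules, from a public data set, recomputed alike, in which likewise a carbon-carbon bond forms, a hydrogen-oxygen bond forms, a carbon-carbon bond breaks, a hydrogen-nitrogen bond breaks, a carbon-nitrogen single bond becomes a double bond and a carbon-oxygen double bond becomes a single bond. The class takes in which changing bonds share an atom and leaves out all else in a structure; in size the members go up to 10 non-hydrogen atoms.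

C2-C8 and O6-H3 have to form; C8-C9 and N3-H3 have to break. On the left stand two molecules. One is formaldehyde, `[CH2:2]=[O:6]`, with C2 as its carbon, bearing two hydrogens, and O6 as its oxygen. The other, `C[C:9]1([NH2:3])CC[CH2:8]1`, is a cyclobutane carrying a primary amino group. In it C9 is a ring carbon that bears a methyl group and N3, and N3 bears two hydrogens, one of them H3. C8 is one of the three ring methylenes, bonded directly to C9. H3 passes from N3 to O6, and C8 passes from C9 to C2. C9-N3 rises to a double bond and C2-O6 drops to a single bond. At the saddle point the reacting atoms form a ring of six atoms: C2, O6, H3, N3, C9 and C8. The product is an open chain with a hydroxyl group at O6, whose carbon C2 now bears C8, and an imine at C9, where N3 keeps one hydrogen.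

Both barriers are electronic energies in the gas phase, counted from the separated molecules, on geometries from B3LYP-D3(BJ)/def2-SVP. This step's barrier is 36.8 kcal/mol at B3LYP/def2-SVP and 30.9 kcal/mol at B3LYP-D3(BJ)/def2-SVP: it moves by -5.9 kcal/mol. Over 98 steps of the class, computed alike, that change has a median of -7.1 kcal/mol; its middle eight tenths run from -8.4 kcal/mol to -5.4 kcal/mol: this step lies inside that span. A next step of this class computed alike: its barrier at B3LYP/def2-SVP plus the class's median, give or take 1.7 kcal/mol, is what to expect at B3LYP-D3(BJ)/def2-SVP: it held in eight of ten or more of these steps. 5.9 kcal/mol is this step's miss with nothing added, 1.2 kcal/mol its miss with the median added (36.8 kcal/mol gives 29.7 kcal/mol, against 30.9 kcal/mol at B3LYP-D3(BJ)/def2-SVP); the second is within the allowance. The 98 steps counted include this step.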